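A: Which groups sit next to the metal in this one?

B: `[Rh+2:2]<-1<-2<-3<-4(<-[n:5]5c6c(c(cc5-c5sc(C)c[cH:6]5)C(O)=O)cnn6Cc5ccncc5)(<-[c]5([c-]4([c]3(C)[c]2([c]15C)C)C)C)[O:4]C(C)=[O:3]>>[Rh+2:2]<-1<-2<-3<-45(<-[c]6([c]4([c]3([c]2(C)[c-]16C)C)C)C)(<-[O:4]=C(C)[OH:3])<-[n:5]1c2c(cnn2Cc2ccncc2)c(C(=O)O)cc1-c1sc(c[c:6]51)C` In the starting complex Rh2 carries pentamethylcyclopentadienyl and acetate. The substrate reaches Rh2 through N5, a ring nitrogen of a pyridine fused to a pyrazole. The carbon beside N5 carries a thiophene, and C6 of that thiophene holds H6. The pyridine also bears a carboxylic acid, and a pyridylmethyl group sits on a pyrazole nitrogen.

A: Where do the numbers come from?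

B: The neural network potential OrbMol v2 produced geometries and energies.

A: How do I read the metal's contacts on the page?

B: Arrows in the drawing mark atoms through which ligands lend electrons to the metal, and neighbouring carbons with arrows are held side-on as one unit. It is not drawn, but at the start C6 is in contact with Rh2.

A: And what happens in the step?

B: The change drawn is a metalation of an aromatic carbon by rhodium, with the proton passed to a bound carboxylate. In the drawing Rh2-C6 and H6-O3 form while C6-H6 breaks. At the end acetic acid stays on Rh2 through O4, and C6 and N5 share a new metallacycle with Rh2. This is one step of the cycle, from a complex treated as already formed. The start is the form with one arm of the carboxylate free, and the cost of reaching it from the chelate is left out. The complex holds one positive charge overall, and no counterion was included.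

A: What did the forecaster make of all this beforehand?

B: The forecaster, given the kind of step, the drawing and a short note on the start, and no number, judged the start already pre-organised, with N5 holding the substrate on rhodium, C6 touching Rh2 and O3 free to reach H6. It reasoned that the metal-arene contact and the opening of the acetate were already paid for, leaving a modest climb, below what a chelated acetate would demand. It weighed the electron-rich ring on rhodium, which made the metal less electrophilic, against the cationic charge, and judged that the electron-rich carbon C6 engaged the metal readily, favouring an early-to-central proton transfer. It added a little to the barrier for the fused pyrazole beside N5 and for the near-planarity the new metallacycle needed. At the saddle it pictured the rhodium-carbon bond almost finished and the C6-H6 bond well stretched, with the proton on its way to O3. It called the step mildly downhill, with a strong rhodium-aryl bond gained and the neutral acid only a weak ligand on the metal.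

A: What did the calculation find for the bonds in play?

B: Rh2-C6 is 2.56 Å in the first minimum, 2.22 Å in the transition structure and 2.02 Å in the second minimum. The forecast of 2.19 Å for Rh2-C6 in the transition structure proved 0.03 Å too short. C6-H6 is 1.08 Å in the first minimum and 1.30 Å in the transition state. On C6-H6 at the saddle the forecaster gave 1.31 Å, which is 0.01 Å too long. H6-O3 goes from 1.32 Å at the saddle point to 0.98 Å in the second minimum. At the saddle point the angle C6-H6-O3 comes to 170°.

A: And the bonds that stay on the metal?

B: Rh2-N5 is 2.15 Å in the first minimum, 2.18 Å in the transition state and 2.17 Å in the second minimum. Rh2-O4 goes from 2.07 Å through 2.10 Å at the transition state to 2.17 Å. The angle N5-Rh2-C6 is 77° at the saddle point and 78° in the second minimum. The angle O4-Rh2-C6 is 97° at the transition state.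

A: What stands behind the energies?

B: OrbMol v2 imitates ωB97M-V/def2-TZVPD; a small network trained at this level on like steps corrected the electronic energies.

A: On what scale do they sit?

B: The zero is the starting form, with gas-phase electronic energy. The step crosses a 7.0 kcal/mol barrier. One starting conformer underlies the barrier. The guess for the barrier, 9.0 kcal/mol, lay 2.0 kcal/mol too high. The end lies 10.5 kcal/mol below the start. For end minus start the forecast was -4.0 kcal/mol, 6.5 kcal/mol too high. The end then faces a return barrier of 17.5 kcal/mol. Zero-point energy is not part of the electronic energies, while a hydrogen moves in this step.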